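Groups first, straight off the drawing of `[CH2:7]=[CH2:6].O=[CH:3]NO>>O=[C:3](NO)[CH2:6][CH3:7]`: C3 is a formyl carbon with a doubly bonded oxygen, a nitrogen and H3 on it, and that nitrogen carries a hydroxyl group, while C6 and C7 are the two carbons of ethylene, with only hydrogens on them. What changes in this step is this: a carbon-carbon bond forms, a carbon-hydrogen bond forms, a carbon-hydrogen bond breaks and a carbon-carbon double bond becomes a single bond; the class of this step holds steps that start from two molecules, taken from a public data set and computed anew, that share one pattern of such changes with it. Of a structure only the changing bonds, and which of them have an atom in common, decide on membership; 10 non-hydrogen atoms is the largest member's size.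

Notes on the step itself. The two partners are ethylene and a formamide with a hydroxyl group on its nitrogen, and neither carries a formal charge as drawn. Ethylene is symmetric as drawn, so either of its carbons can take the hydrogen; the labels call the one that does C7 and the one that meets the formyl carbon C6. H3 changes partners: C3-H3 breaks and the new bond C7-H3 forms. The new bond C6-C3 forms at the other ethylene carbon, and C6-C7 drops to a single bond. At the saddle point the reacting atoms form a ring of four atoms: C3, H3, C7 and C6. New in `[CH3:7][CH2:6][C:3](=O)NO` is an ethyl group on C3, with C6 as its methylene and C7 as its methyl carbon, now bearing H3.

Both barriers are electronic energies in the gas phase, counted from the separated molecules, on geometries from B3LYP-D3(BJ)/def2-SVP. From B3LYP/def2-SVP to B3LYP-D3(BJ)/def2-SVP this step's barrier goes from 73.3 kcal/mol to 69.3 kcal/mol: by -4.0 kcal/mol. Its class, 86 steps computed alike, has a median of -5.7 kcal/mol for that change, with eight of ten from -7.4 kcal/mol to -4.2 kcal/mol: this step lies over the upper end of that span. Take the barrier at B3LYP/def2-SVP of a next step computed alike and add the median of its class; the barrier at B3LYP-D3(BJ)/def2-SVP should lie within 1.7 kcal/mol of that: eight of ten or more of the counted steps lay inside. Left as it stands, this step's 73.3 kcal/mol at B3LYP/def2-SVP lies 4.0 kcal/mol from its barrier at B3LYP-D3(BJ)/def2-SVP; the class's median added gives a sum of 67.6 kcal/mol, 1.7 kcal/mol away: within the allowance; that allowance is the span's longer side from the median: a step can lie beyond the end nearer the median and within the allowance. The 86 steps counted include this step.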